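Bonds to make and break in `CC[C:3]#[N+:1][C-:5](C)[CH:9]=[C:6](C)[CH3:7]>>CC/[CH:3]=[N:1]/[C:5](C)=[CH:9]\[C:6](C)=[CH2:7]`: H7-C3 forms and H7-C7 breaks. As drawn, from left to right, this step is a [1,6] shift of hydrogen from a methyl group, cis to the dipole on the far carbon of the vinyl group, to the nitrile carbon of a C-vinyl nitrile ylide, giving a 2-azatriene. Note to self, read the reactant `CC[C:3]#[N+:1][C-:5](C)[CH:9]=[C:6](C)[CH3:7]` along its chain: C3, N1, C5, C9, C6, C7. C3 is the nitrile carbon; it carries an ethyl group and a triple bond to N1. N1 bears the formal positive charge. Its neighbour C5 bears the formal negative charge and a methyl group. C5 is also bonded to C9, a vinyl carbon with one hydrogen, and C9 is double-bonded to C6. C6 carries two methyl groups: C7 is one of them, and H7 is one of the three hydrogens on C7. Now the drawn changes in the carbon chain: C6-C9 drops to a single bond, C9-C5 rises to a double bond, and C7-C6 rises to a double bond. In the product `[CH2:7]=[C:6](C)/[CH:9]=[C:5](C)\[N:1]=[CH:3]\CC` the formal charges are gone, C3 bears the former H7 beside its ethyl group and holds a double bond to nitrogen, and C7 is a methylene end. One level throughout, B3LYP-D3(BJ)/def2-SVP, gas phase, geometries and harmonic frequencies included; in this class one molecule passes through the saddle point; each barrier is taken from the reactant at its lowest located minimum. No vibration is ever at rest; what all of them keep at absolute zero is the zero-point energy, and its change enters the barrier. With zero-point energy the barrier of this step reads 8.3 kcal/mol, in electronic energy 11.0 kcal/mol: they differ by the correction, -2.7 kcal/mol. In the 166 steps counted for this class the median correction is -2.2 kcal/mol, four in five from -2.5 kcal/mol to -2.0 kcal/mol; this step's correction lies under that range. Once 2.2 kcal/mol was taken off, the electronic barrier came within the margin, 0.3 kcal/mol, of the barrier with zero-point energy in at least four of five counted steps; estimate a further step likewise. For this step the median correction gives 8.8 kcal/mol, the computed barrier 8.3 kcal/mol: a gap of 0.5 kcal/mol, outside the margin.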